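The diazo compound `COC(=O)[CH:4]=[N+:3]=[N-:8]` carries an ester group and one hydrogen on C4, and C4 is bonded to N3, which in turn is bonded to the terminal nitrogen N8. The alkyne `CS[C:6]#[C:7]C` carries a methylthio group on C6 and a methyl group on C7, the two carbons of its triple bond. The step as drawn is `COC(=O)[CH:4]=[N+:3]=[N-:8].CS[C:6]#[C:7]C>>COC(=O)[C@@H:4]1[N:3]=[N:8][C:6](SC)=[C:7]1C`. As drawn, from left to right, this step is a 1,3-dipolar cycloaddition of a diazo compound to an alkyne. Two bonds form, C4-C7 and N8-C6, and they close a five-membered ring of C4, N3, N8, C6 and C7. C4-N3 drops to a single bond, C7-C6 drops to a double bond, and C4 becomes a stereocentre that keeps the ester group.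

From the structures one would expect the methylthio group on C6 to donate through its lone pairs into the triple bond. The ester group on C4 should withdraw electron density from the dipole. The forecaster reasoned that this pairing is a push-pull match, which should put the barrier slightly below that of a plain alkyne. The forecaster reasoned that the ring closure exchanges a linear dipole and a triple bond for two new sigma bonds, which should release energy. It thought the product ring gains no further stabilisation beyond those bonds.

The level is ωB97M-V/def2-TZVP//B3LYP-D3(BJ)/def2-SVP in the gas phase, the energies are given in electronic energy and a barrier is counted from the separated molecules, unless something else is named. The calculation finds a barrier that comes to 19.0 kcal/mol in electronic energy above the separated molecules at ωB97M-V/def2-TZVP//B3LYP-D3(BJ)/def2-SVP in the gas phase. The blind forecast of 19.0 kcal/mol for the barrier in electronic energy above the separated molecules at ωB97M-V/def2-TZVP//B3LYP-D3(BJ)/def2-SVP in the gas phase was exactly right, which counts as a hit.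

The same saddle point can now be read in other kinds of energy. The first correction brings a barrier that comes to 20.0 kcal/mol in electronic energy with zero-point energy above the separated molecules at ωB97M-V/def2-TZVP//B3LYP-D3(BJ)/def2-SVP in the gas phase. The enthalpy of activation is the difference in heat content between the saddle point and the separated molecules, with zero-point and thermal energy counted in. Its scale shows a barrier that comes to 19.5 kcal/mol in enthalpy above the separated molecules at ωB97M-V/def2-TZVP//B3LYP-D3(BJ)/def2-SVP in the gas phase. The barrier, counted from the separated molecules, moves by 0.5 kcal/mol when enthalpy takes the place of electronic energy at B3LYP-D3(BJ)/def2-SVP in the gas phase: the two values count as about the same. The next kind brings a barrier that comes to 33.1 kcal/mol in free energy (harmonic, 1 atm) above the separated molecules at ωB97M-V/def2-TZVP//B3LYP-D3(BJ)/def2-SVP in the gas phase. The barrier, counted from the separated molecules, rises by 14.1 kcal/mol when free energy (harmonic, 1 atm) takes the place of electronic energy at B3LYP-D3(BJ)/def2-SVP in the gas phase. A separate treatment of the low modes yields a barrier that comes to 33.7 kcal/mol in free energy (low modes after Grimme, 1 atm) above the separated molecules at ωB97M-V/def2-TZVP//B3LYP-D3(BJ)/def2-SVP in the gas phase. A change of standard state brings a barrier that comes to 31.2 kcal/mol in free energy (harmonic, 1 M) above the separated molecules at ωB97M-V/def2-TZVP//B3LYP-D3(BJ)/def2-SVP in the gas phase. Both changes at once yield a barrier that comes to 31.8 kcal/mol in free energy (low modes after Grimme, 1 M) above the separated molecules at ωB97M-V/def2-TZVP//B3LYP-D3(BJ)/def2-SVP in the gas phase.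

The saddle point and the minima can also stay as they are while the level changes. The barrier in electronic energy above the separated molecules in the gas phase, always with the saddle point and the minima on both sides as optimised at B3LYP-D3(BJ)/def2-SVP, comes to 15.0 kcal/mol at B3LYP-D3(BJ)/def2-SVP, 21.4 kcal/mol at B3LYP/6-31G(d), 13.4 kcal/mol at B3LYP-D3(BJ)/6-31G(d), 14.5 kcal/mol at PBE0-D3(BJ)/def2-SVP and 19.0 kcal/mol at ωB97M-V/def2-TZVP. Three of these levels can be set directly beside the level of the geometry. Set against B3LYP-D3(BJ)/def2-SVP, B3LYP/6-31G(d)//B3LYP-D3(BJ)/def2-SVP raises the barrier, counted from the separated molecules, by 6.4 kcal/mol; both barriers are in electronic energy in the gas phase. Next, set against B3LYP-D3(BJ)/def2-SVP, B3LYP-D3(BJ)/6-31G(d)//B3LYP-D3(BJ)/def2-SVP lowers the barrier, counted from the separated molecules, by 1.6 kcal/mol; both barriers are in electronic energy in the gas phase. Finally, set against B3LYP-D3(BJ)/def2-SVP, PBE0-D3(BJ)/def2-SVP//B3LYP-D3(BJ)/def2-SVP moves the barrier, counted from the separated molecules, by 0.5 kcal/mol: the two values count as about the same; both barriers are in electronic energy in the gas phase.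

The path ends with a -38.2 kcal/mol reaction energy in electronic energy between the minima at the two ends of the path at ωB97M-V/def2-TZVP//B3LYP-D3(BJ)/def2-SVP in the gas phase. The geometry's own level finds a -33.2 kcal/mol reaction energy in electronic energy between the minima at the two ends of the path at B3LYP-D3(BJ)/def2-SVP in the gas phase. The two sides show a -48.1 kcal/mol reaction energy in electronic energy between the separate, relaxed molecules of the two sides at ωB97M-V/def2-TZVP//B3LYP-D3(BJ)/def2-SVP in the gas phase. The blind forecast of -44.0 kcal/mol for the reaction energy in electronic energy between the separate, relaxed molecules of the two sides at ωB97M-V/def2-TZVP//B3LYP-D3(BJ)/def2-SVP in the gas phase was 4.1 kcal/mol too high.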